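On first seeing the structures, the forecaster thought of one chain that would close on itself.

The step runs as `CO/[CH:8]=[CH:2]/[CH:4]=[CH:5]/COC[CH:7]=[CH2:6]>>CO[C@@H:8]1[CH2:6][C@@H:7]2COC[C@@H:5]2[CH:4]=[CH:2]1`. The step drawn here, read from left to right, is an intramolecular Diels-Alder reaction.

The four carbons C8, C2, C4 and C5 make up the diene, and C8 bears the methoxy group. The terminal alkene lies at C7 and C6. A tether of a methylene, the ether oxygen and a second methylene joins C5 to C7. Two bonds form, C5-C7 and C8-C6. C4-C2 rises to a double bond, while C5-C4, C2-C8 and C7-C6 each drop to a single bond. The product holds a six-membered carbocycle fused to a five-membered ring that contains the oxygen.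

The forecaster judged the terminal alkene to be essentially unactivated. The electronic drive should then be weak, and the barrier should sit on the high side. The forecaster reasoned that the tether would remove translational and rotational cost, and that this would help in a free-energy count.

The forecaster expected the two forming bonds to be unequal. C5 would carry the larger frontier-orbital coefficient as the diene terminus remote from the methoxy group. The tether should also hold C5 and C7 close. C5-C7 should thus be the shorter bond. C8-C6 should be the longer one, with a smaller coefficient expected at the methoxy-bearing carbon.

The forecaster pictured the pi systems only partly converted. It concluded that the transition state would be central, neither notably early nor late.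

How high is the climb? The level is B3LYP-D3(BJ)/def2-TZVP//B3LYP-D3(BJ)/def2-SVP in the gas phase, the energies are given in free energy (harmonic, 1 atm) and a barrier is counted from the reactant at its lowest located minimum, unless something else is named. The calculation gives a 28.1 kcal/mol barrier at B3LYP-D3(BJ)/def2-TZVP//B3LYP-D3(BJ)/def2-SVP in the gas phase, in free energy (harmonic, 1 atm), above the reactant at its lowest located minimum. The blind forecast of 24.0 kcal/mol for the barrier in free energy (harmonic, 1 atm) above the reactant at its lowest located minimum at B3LYP-D3(BJ)/def2-TZVP//B3LYP-D3(BJ)/def2-SVP in the gas phase proved 4.1 kcal/mol too low. Across the whole step there is a reaction energy of -18.7 kcal/mol at B3LYP-D3(BJ)/def2-TZVP//B3LYP-D3(BJ)/def2-SVP in the gas phase, in free energy (harmonic, 1 atm), between the reactant and the product, each at its lowest located minimum.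

What distances does the saddle point have? The optimised structure has C5-C7 at 2.19 Å at the transition state. The forecast of 2.15 Å for C5-C7 proved 0.04 Å too short, which counts as a hit. At the other end of the diene, the saddle point has C8-C6 at 2.22 Å. The forecast of 2.35 Å for C8-C6 proved 0.13 Å too long, which counts as a hit. For scale, the finished ring has C5-C7 at 1.55 Å at the product end of the path and C8-C6 at 1.53 Å.

What do the bonds look like at the saddle point? By bond order is meant the Wiberg bond order in the IAO basis, by charge the IAO charge, at B3LYP-D3(BJ)/def2-SVP. The two new bonds appear as C5-C7 with a bond order of 0.37 at the transition state and C8-C6 with a bond order of 0.37. Within the old diene the calculation records C5-C4 with a bond order of 1.44, C4-C2 with a bond order of 1.42 and C2-C8 with a bond order of 1.38. The alkene carries C7-C6 with a bond order of 1.49.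

How do the two new bonds share the work? C5-C7 and C8-C6 are about equally far along at the transition state, with a synchronicity of 1.00 at the transition state. Along the path C5-C7 and C8-C6 change together, and along the path the bonds change in one stage.

Where on the path does the saddle point stand? The two forming bonds have made 37% of their change in bond order on average at the transition state. The blind forecast that the transition state would be central does not hold: the transition state is early. For steps of this kind the more reliable ωB97M-V/def2-TZVP puts the reaction energy about 10 kcal/mol lower than B3LYP-D3(BJ)/def2-TZVP does, which would make it about -29 kcal/mol in free energy for this step.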